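`C[C:9](C)([C:4]#[CH:1])[O:8][S@@:6](=O)C(F)(F)F>>C[C:9](C)=[C:4]=[CH:1][S:6](=O)(C(F)(F)F)=[O:8]`

`CC[S@@:6](=O)[O:8][C:9](C)(C)[C:4]#[CH:1]>>CC[S:6](=O)([CH:1]=[C:4]=[C:9](C)C)=[O:8]`

Each of the two reactions drawn here, read from left to right, is a [2,3] rearrangement of a propargyl sulfinate to an allenyl sulfone.

One change separates the two structures: the group on S6. The trifluoromethyl member has a trifluoromethyl group there, joined to sulfur through its carbon; the ethyl member has an ethyl group, also joined through carbon. S6 is a reacting atom: the changed group sits directly on an atom that gains a bond. Everything else is shared. Each reactant is a sulfinate ester. S6 carries one doubly bound oxygen, the varied group and O8, and O8 leads to C9, a carbon with two methyl groups and the alkyne unit C4 and C1, where C1 is the terminal carbon bearing hydrogen. Read along the chain, S6, O8, C9, C4 and C1 are five atoms in a row. In both members C1-S6 forms, joining the two ends of that chain, and C9-O8 breaks. C4-C9 rises to a double bond, O8-S6 rises to a double bond, and C1-C4 is a triple bond on the left and a double bond on the right. The products are allenyl sulfones: C1, C4 and C9 make up the allene, with the two methyl groups on C9 and hydrogen on C1, and S6 holds two doubly bound oxygens, the varied group and C1.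

The geometries come from B3LYP-D3(BJ)/def2-SVP for both kinds of energy, the harmonic frequencies from the same level; which barrier is the lower is said only for gaps over 1.0 kcal/mol; all barriers here come from one level, B3LYP-D3(BJ)/def2-SVP, in the gas phase; the two barriers have the same kind of zero: the reactant at its lowest located minimum; zero-point-corrected means that the zero-point energy of the harmonic vibrations is added to the electronic energy.

The trifluoromethyl member comes to a barrier of 29.1 kcal/mol in electronic energy, the ethyl member to one of 30.8 kcal/mol, a gap of 1.7 kcal/mol with the trifluoromethyl member as the lower.

In the zero-point-corrected energy one finds a barrier of 27.8 kcal/mol for the trifluoromethyl member and of 29.6 kcal/mol for the ethyl member; the trifluoromethyl member's is the lower by 1.8 kcal/mol.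

The trifluoromethyl member's barrier moves by -1.3 kcal/mol from electronic energy to the zero-point-corrected energy, the ethyl member's by -1.2 kcal/mol; with its sign, as the ethyl member's barrier less the trifluoromethyl member's, the gap reads +1.7 kcal/mol and then +1.8 kcal/mol: a move of 0.1 kcal/mol.

With 39 pairs of 33 reactions of this class counted, the same change of the kind of energy moves a barrier by 0.7 kcal/mol in the median and a pair's gap by 0.1 kcal/mol, sizes without sign; eight of ten gaps move by 0.8 kcal/mol or less; 13 of the pairs have a gap that is called in electronic energy: in the zero-point-corrected energy the order is kept in 12 of these, turned round in none and too close to call in 1; the count takes in this pair too.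

Turning to a further pair of the class, the gap in the zero-point-corrected energy is estimated as the gap in electronic energy, plus or minus 0.8 kcal/mol in eight cases of ten; a single barrier is another matter: its median move, 0.7 kcal/mol, is at least twice the gap's, 0.1 kcal/mol; the 0.8 kcal/mol comes from the spread of the gaps' moves and says nothing of the error of the harmonic treatment.

This pair's gap moves by 0.1 kcal/mol, within the allowance of 0.8 kcal/mol; the trifluoromethyl member has the lower barrier in electronic energy and in the zero-point-corrected energy alike: the order holds.

How often such an estimate holds was counted on some computed cases of the class; for further cases it may hold less often.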